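`C[CH:1](O)[NH:4][C:8](C)(N)[CH3:6]`

One bond has to be made, C6-H1, and two have to be broken, C8-C6 and C1-H1, all marked in the drawing: `C[CH:1](O)[NH:4][C:8](C)(N)[CH3:6]>>C/[C:1](O)=[NH+:4]\[C-:8](C)N.[CH4:6]`. A carbon-hydrogen bond forms, a carbon-carbon bond breaks, a carbon-hydrogen bond breaks and a carbon-nitrogen single bond becomes a double bond: this step and the other members of its class, steps that start from one molecule, taken from two public data sets and computed anew, share this pattern of bonds. The class takes in which changing bonds share an atom and leaves out all else in a structure; in size the members go up to 10 non-hydrogen atoms. The starting material is a single neutral open-chain molecule, built on a nitrogen, N4, that carries one hydrogen and links two carbons, C1 and C8. C1 bears a methyl group, a hydroxyl group and the hydrogen H1. C8 bears an amino group and two methyl groups, and one of those methyl groups is labelled C6. H1 and C6 start on different carbons, with N4 between those carbons: the chain in the drawing runs H1, C1, N4, C8, C6. In the step, C8-C6 breaks, C1-H1 breaks and C6-H1 forms. That new bond gives methane, a second molecule made of C6, its three hydrogens and H1. The other product carries a pair of formal charges on neighbouring atoms. N4 is drawn as a positive nitrogen, with its hydrogen and a double bond to C1, and C8 is drawn as a negative carbon bearing one methyl group, its amino group and N4. C1 now bears its methyl group and its hydroxyl group beside that double bond. B3LYP-D3(BJ)/def2-SVP for energies, geometries and harmonic frequencies alike, an ideal gas at 298.15 K and 1 atm; in this class one molecule passes through the saddle point, and barriers count from the minimum at the reactant end of the path. To reach a free energy of activation the electronic barrier is corrected for zero-point energy, for thermal enthalpy and, through minus the temperature times its change, for entropy. In free energy the barrier of this step reads 62.2 kcal/mol, in electronic energy 69.5 kcal/mol: they differ by the correction, -7.3 kcal/mol. Taken alone the entropy term amounts to -1.5 kcal/mol; with one molecule, translation is kept and rotation nearly so, and what changes is vibration. Counted over 69 of the class's steps, the correction has a median of -6.3 kcal/mol; the middle four fifths reach from -7.3 kcal/mol to -4.1 kcal/mol; the step told here lies at the lower end of that range. With 6.3 kcal/mol taken off, the electronic barrier met the barrier in free energy within 2.2 kcal/mol in at least four of five counted steps; the same serves for a further step of the class. Tried on this step: 69.5 kcal/mol with 6.3 kcal/mol taken off comes to 63.2 kcal/mol; the calculation gives 62.2 kcal/mol: 1.0 kcal/mol off, inside the margin.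

How often such an estimate holds was counted on some computed cases of the class; for further cases it may hold less often.

This step's electronic barrier is better taken from ωB97M-V/def2-TZVP, which on the same geometries gives 79.1 kcal/mol.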